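Start with the groups that sit on the reacting atoms, as the step is drawn: `N#CC[C@:9]1(c2ccccc2)[CH2:1][C:6](=O)[O:7]1>>N#CC[C:9](c1ccccc1)=[CH2:1].O=[C:6]=[O:7]`. As drawn, from left to right, this step is a loss of carbon dioxide from a beta-lactone ([2+2] cycloreversion to an alkene).

The reactant, `N#CC[C@:9]1(c2ccccc2)[CH2:1][C:6](=O)[O:7]1`, carries its substituents on C9. That carbon holds four different groups: the ring oxygen O7, the ring methylene C1, a phenyl group and a cyanomethyl group. The methylene of the cyanomethyl group stands directly on C9, and the cyano group stands one carbon further out. C9 has no hydrogen on it, and the drawing gives it a fixed configuration. C1 bears two hydrogens and no other group outside the ring. C6 is the carbonyl carbon of the lactone: it is joined to C1, to O7, and by a double bond to an oxygen outside the ring. O7 links C6 to C9 and bears no group of its own. Going round, the drawn ring has four atoms: C9, C1, C6 and O7. All of them take part in the change.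

Two bonds of that ring break: C1-C6 breaks, and C9-O7 breaks. No bond forms between atoms that were apart in the reactant. The other two ring bonds stay: C1-C9 rises to a double bond, and O7-C6 rises to a double bond. One molecule becomes two. C6, O7 and the carbonyl oxygen leave as carbon dioxide, `O=[C:6]=[O:7]`, with two double bonds on C6. What remains is the alkene `[CH2:1]=[C:9](CC#N)c1ccccc1`, in which C1 is a plain methylene end and C9 holds the phenyl group and the cyanomethyl group. The phenyl ring and the cyano group are drawn the same on both sides, and the bonds that tie the two groups to C9 are among none of those that change. In the alkene the double bond C1-C9 has the phenyl ring directly on it at C9, and one methylene separates the cyano group from C9. C9 now has three neighbours, so the stereocentre of the reactant is lost. No atom on either side carries a formal charge.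

A bond's progress is the share made of its change in Wiberg bond order from end to end of the path; the energies, electronic, in the gas phase, at B3LYP-D3(BJ)/def2-SVP, count from the minimum at the reactant end of the path. This step's barrier is 33.1 kcal/mol and its reaction energy -13.8 kcal/mol. The saddle point in numbers: C1-C6 1.70 Å (bond order 0.66) and C9-O7 2.27 Å (bond order 0.15). On the mean the two breaking bonds have come 57% of their way at the saddle point; the 142 steps of its class computed alike show a median of 59%, eight of ten between 57% and 60%: this step lies at the lower edge of that span. Halved at the median of their reaction energies, -14.7 kcal/mol, these steps show a median of 59% at the saddle points of the more downhill half and of 59% in the other half: in this class the two halves do not part clearly; this step is of the less downhill half. Beside two other classes computed alike, from the most downhill on, each with its median reaction energy and the median of how far the bonds have come at its saddle points: a 1,3-dipolar cycloaddition of a sulfine (a thiocarbonyl oxide) to an alkyne, 405 steps: -57.5 kcal/mol, 30%; this step's class, 142 steps: -14.7 kcal/mol, 59%; a loss of carbon dioxide from a 1,3,4-oxathiazol-2-one to a nitrile sulfide, 44 steps: +8.6 kcal/mol, 62%. In 0 of every 100 steps of this step's class the bond that stands in C1-C6's place is further along at the saddle point than the one in C9-O7's, in 98 the other way round; in 2 the two are level or no call can be made; in this step C9-O7 is the further along. This step's barrier is better taken from ωB97M-V/def2-TZVP, which on the same geometries gives 40.3 kcal/mol. At ωB97M-V/def2-TZVP the median reaction energy for the 1,3-dipolar cycloaddition of a sulfine to an alkyne would be about -50 kcal/mol in place of -57.5 kcal/mol. At ωB97M-V/def2-TZVP the median reaction energy for the loss of carbon dioxide from a 1,3,4-oxathiazol-2-one to a nitrile sulfide would be about +18 kcal/mol in place of +8.6 kcal/mol.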